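When `CSO` adds across the triple bond of `C#CC(C)(C)OC`, which alkyne carbon ends up holding the sulfur? The labelled partners are `COC(C)(C)[C:7]#[CH:2]` and `C[S:5][OH:1]`. In the alkyne, C2 is the terminal carbon and bears one hydrogen, while C7 bears a quaternary carbon with a methoxy group and two methyl groups. In the other partner, S5 carries a methyl group and O1, and O1 carries H1. Each path breaks O1-H1, moves H1 to one alkyne carbon and attaches S5 to the other, and in each the carbon-carbon triple bond of the alkyne becomes a double bond, as does the S5-O1 single bond. Two bonds form in each path and one breaks.

The paths part over which carbon takes which atom. One path, `COC(C)(C)[C:7]#[CH:2].C[S:5][OH:1]>>COC(C)(C)/[CH:7]=[CH:2]/[S@@:5](C)=[O:1]`, forms C2-S5 and C7-H1 and leads to `COC(C)(C)/C=C/[S@@](C)=O`. The other, `COC(C)(C)[C:7]#[CH:2].C[S:5][OH:1]>>COC(C)(C)[C:7](=[CH2:2])[S@@:5](C)=[O:1]`, forms C7-S5 and C2-H1 and leads to `C=C([S@@](C)=O)C(C)(C)OC`. Throughout, the bond orders are of Wiberg's kind, in the IAO basis and the charges are IAO charges, at B3LYP-D3(BJ)/def2-SVP. Three matters stay open. What are the lengths of the changing bonds at each transition state? How high is each barrier? And what differs between the two saddle points?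

Take the path that joins S5 to C2. Its transition state shows C7-H1 at 1.46 Å and C2-S5 at 2.34 Å and O1-H1 at 1.15 Å at the transition state of the sulfur at less substituted carbon path. The path that joins S5 to C7 reaches a transition state with C2-H1 at 1.57 Å and C7-S5 at 2.32 Å and O1-H1 at 1.09 Å at the transition state of the sulfur at more substituted carbon path.

Now the heights. Unless something else is named, barriers are counted from the separated molecules and given in electronic energy, in the gas phase, at ωB97M-V/def2-TZVP//B3LYP-D3(BJ)/def2-SVP. In the calculation, from the sulfur at more substituted carbon path to the sulfur at less substituted carbon path the barrier in electronic energy above the separated molecules at ωB97M-V/def2-TZVP//B3LYP-D3(BJ)/def2-SVP in the gas phase goes up by 2.5 kcal/mol, from 10.9 kcal/mol to 13.4 kcal/mol. The sulfur at more substituted carbon path is favoured over the sulfur at less substituted carbon path, of the paths computed. A second pair of barriers belongs here: the barrier in electronic energy above the separated molecules at B3LYP-D3(BJ)/def2-SVP in the gas phase on the sulfur at more substituted carbon path, 4.5 kcal/mol, is lower than that on the sulfur at less substituted carbon path, 7.6 kcal/mol. The two sides of the reaction offer a further comparison: the reaction energy in electronic energy between the separate, relaxed molecules of the two sides at ωB97M-V/def2-TZVP//B3LYP-D3(BJ)/def2-SVP in the gas phase on the sulfur at more substituted carbon path, -31.7 kcal/mol, and that on the sulfur at less substituted carbon path, -32.1 kcal/mol, are about the same.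

What sets the two saddle points apart? One question is where each transition state stands along its path. The transition state of the sulfur at less substituted carbon path is central, while the transition state of the sulfur at more substituted carbon path is early. Another question is how the changing bonds stand to one another. At the transition state of the sulfur at less substituted carbon path, O1-H1 and C7-H1 are about equally far along. On the path to C7, at the transition state of the sulfur at more substituted carbon path, C2-H1 is less advanced than C7-S5, and C7-S5 is further along than O1-H1 at the transition state of the sulfur at more substituted carbon path. O1-H1 and C2-H1 are about equally far along at the transition state of the sulfur at more substituted carbon path.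

The charges give a further contrast. For the alkyne carbons, the calculation has C7 with a charge of -0.19 e at the transition state of the sulfur at less substituted carbon path and C2 with a charge of -0.22 e. The rival saddle point has C2 with a charge of -0.37 e at the transition state of the sulfur at more substituted carbon path and C7 with a charge of -0.05 e. For the hydrogen in transit, the charge on H1 at the transition state of the sulfur at less substituted carbon path, 0.25 e, is more negative than that at the transition state of the sulfur at more substituted carbon path, 0.28 e. The two paths are about the same in the charge on S5 and the charge on O1, all at the transition state.

The bond that breaks in both paths is O1-H1. O1-H1 at the transition state of the sulfur at more substituted carbon path, 1.09 Å, is shorter than that bond at the transition state of the sulfur at less substituted carbon path, 1.15 Å. Does the O1-H1 distance at the transition state go along with the barrier here?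

In this pair the lower barrier in electronic energy above the separated molecules at ωB97M-V/def2-TZVP//B3LYP-D3(BJ)/def2-SVP in the gas phase goes with the shorter O1-H1 distance at the transition state.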